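`O=C1/C(=C/c2ccccc2)[CH2:1][N:6]([C:4](=[O:2])/[CH:3]=[CH:7]/C(=O)Nc2ccccc2)[CH2:5]/C1=C\c1ccccc1`

I start with the rings. A central six-membered ring holds N6, the methylenes C1 and C5, a ketone, and the alkene-bearing carbons beside that ketone. Each of those carbons joins an exocyclic alkene to a phenyl ring. Another phenyl ring hangs on the amide nitrogen at the far end of the chain on N6. Here is the drawing.

`O=C1/C(=C/c2ccccc2)[CH2:1][N:6]([C:4](=[O:2])/[CH:3]=[CH:7]/C(=O)Nc2ccccc2)[CH2:5]/C1=C\c1ccccc1`

The moving part is C4-N6, the link from the ring nitrogen to the carbonyl carbon that carries O2 and the C3-C7 alkene. The step is a rotation about the bond from carbon to nitrogen in a tertiary amide. I want a path across it. Energies and structures were taken from a neural network potential named OrbMol v2. A blind forecast came first.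

The forecaster read the barrier as the price of breaking the overlap between the nitrogen lone pair and the carbonyl at C4. C1 and C5 looked like equivalent ring methylenes, so the forecaster took the step as a degenerate flip between rotamers of almost equal energy. A plain dialkyl acetamide served as the yardstick, and several features seemed to pull this barrier below it. Each methylene sat beside an electron-withdrawing enone, which made nitrogen a poorer donor in the forecaster's reckoning. The C3-C7 alkene competed weakly for the carbonyl, though the far amide kept that alkene electron-poor and partly offset the pull. The vinyl group pressed on the ring methylenes in the planar ground state, which was judged to lower the barrier a little, while the ring added little strain at the transition state. There the forecaster had nitrogen pyramidalise and C4-N6 stretch to a near-single bond.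

The potential aims to copy ωB97M-V with def2-TZVPD. I take the energies first. The measure is gas-phase electronic energy, from the starting minimum. The path crosses a 16.1 kcal/mol barrier. The path was traced from a single initial conformer. The end lies at 0.0 kcal/mol against the start, which counts as level. For the barrier the guess stood at 14.5 kcal/mol, 1.6 kcal/mol too low.

Now the geometry. C4-N6 is 1.38 Å in the starting form, 1.44 Å at the top of the barrier and 1.38 Å in the final form. The guess for the axis at the transition state, 1.45 Å, ended up 0.01 Å too long.

I watch the ring atoms. The torsion O2-C4-N6-C5 runs from about -15° in the starting form to 63° at the top of the barrier and to about 160° in the final form. The dihedral angle O2-C4-N6-C1 goes from about -160° through -63° at the top of the barrier to about 15°. C5 and C1 trade places: C5 is on the side of O2 in the starting form, C1 in the final form. At the top of the barrier C5 and C1 straddle the carbonyl plane and lean toward O2.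

The rest of the amide comes next. The sum of the three bond angles at N6 reads about 335° at the top of the barrier, against 350° in the starting form and 350° in the final form. C4-O2 is 1.21 Å at the top of the barrier, against 1.22 Å in the starting form and 1.22 Å in the final form. C4-C3 runs from 1.50 Å in the starting form to 1.48 Å at the top of the barrier and to 1.50 Å in the final form.

I look beyond the amide. The group joined through C3-C4 turns as well. The tilt about C3-C4, counted from flat, goes from about 55° in the starting form to about 0° at the top of the barrier and to about 55° in the final form. Only one of the two ways over the top was computed.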